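`COCc1ccc(/[C:9](=[N:1]\C)[N:8]=[N+:2]=[N-:7])cc1`

Start with what hangs on the reacting atoms. C9 carries a benzene ring, and that ring has a methoxymethyl group at the position opposite. C9 also has a double bond to N1, and N1 bears a methyl group. The remaining bond from C9 goes to N8, where an azide chain begins. The chain runs N8, N2, N7, with the formal positive charge on N2 and the formal negative charge on N7 at the free end. The reaction as drawn is `COCc1ccc(/[C:9](=[N:1]\C)[N:8]=[N+:2]=[N-:7])cc1>>COCc1ccc(-[c:9]2[n:1](C)[n:7][n:2][n:8]2)cc1`. The step drawn here, read from left to right, is an azide-tetrazole ring closure.

In the product, N1 keeps its methyl group and sits in a five-membered ring made of C9, N1, N7, N2 and N8. N1-N7 is the new bond, and it closes that ring, which holds one carbon and four nitrogens.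

A chemist holding this azide wants a few plain answers. How high is the climb to the closed ring? From what point is that climb counted? How far does the figure move when the same structures go to another method, or to a solvent model? And where does the step end up?

Some ground rules come first. Energies are given in electronic energy at ωB97M-V/def2-TZVP//B3LYP-D3(BJ)/def2-SVP in the gas phase, unless something else is named, and a barrier is counted from the reactant at its lowest located minimum.

Closing the ring from `C/N=C(/N=[N+]=[N-])c1ccc(COC)cc1` comes with a 13.7 kcal/mol barrier in electronic energy above the reactant at its lowest located minimum at ωB97M-V/def2-TZVP//B3LYP-D3(BJ)/def2-SVP in the gas phase. The path also has a minimum of its own at the reactant end, a second place to start the count. Read that way, the step has a 13.7 kcal/mol barrier in electronic energy above the minimum at the reactant end of the path at ωB97M-V/def2-TZVP//B3LYP-D3(BJ)/def2-SVP in the gas phase.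

Now the method. With the saddle point and the minima on both sides kept as optimised at B3LYP-D3(BJ)/def2-SVP, the barrier in electronic energy above the reactant at its lowest located minimum in the gas phase comes to 13.0 kcal/mol at B3LYP-D3(BJ)/def2-SVP, 11.5 kcal/mol at B3LYP-D3(BJ)/6-31G(d), 13.7 kcal/mol at B3LYP-D3(BJ)/def2-TZVP, 16.7 kcal/mol at M06-2X/def2-TZVP and 13.7 kcal/mol at ωB97M-V/def2-TZVP. The shifts can be read one at a time. Set against B3LYP-D3(BJ)/def2-SVP, B3LYP-D3(BJ)/6-31G(d)//B3LYP-D3(BJ)/def2-SVP lowers the barrier, counted from the reactant at its lowest located minimum, by 1.5 kcal/mol, both in electronic energy in the gas phase. Next in line, set against B3LYP-D3(BJ)/def2-SVP, B3LYP-D3(BJ)/def2-TZVP//B3LYP-D3(BJ)/def2-SVP moves the barrier, counted from the reactant at its lowest located minimum, by 0.7 kcal/mol, which counts as about the same, both in electronic energy in the gas phase. Last of these, set against B3LYP-D3(BJ)/def2-SVP, M06-2X/def2-TZVP//B3LYP-D3(BJ)/def2-SVP raises the barrier, counted from the reactant at its lowest located minimum, by 3.7 kcal/mol, both in electronic energy in the gas phase.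

Then come the solvent models, taken one at a time. Going from the gas phase to a conductor-like polarizable continuum model of toluene at B3LYP-D3(BJ)/def2-SVP, in electronic energy, moves the barrier, counted from the reactant at its lowest located minimum, by 0.3 kcal/mol, which counts as about the same. With the other model for that solvent, going from the gas phase to the SMD (solvation model based on density) continuum model of toluene at B3LYP-D3(BJ)/def2-SVP, in electronic energy, moves the barrier, counted from the reactant at its lowest located minimum, by 0.9 kcal/mol, which counts as about the same. The second solvent gets the same two treatments. Going from the gas phase to a conductor-like polarizable continuum model of acetonitrile at B3LYP-D3(BJ)/def2-SVP, in electronic energy, moves the barrier, counted from the reactant at its lowest located minimum, by 0.6 kcal/mol, which counts as about the same. With its other model, going from the gas phase to the SMD (solvation model based on density) continuum model of acetonitrile at B3LYP-D3(BJ)/def2-SVP, in electronic energy, lowers the barrier, counted from the reactant at its lowest located minimum, by 1.3 kcal/mol.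

Where does the step lead? The ring closure has a reaction energy in electronic energy between the minima at the two ends of the path at B3LYP-D3(BJ)/def2-SVP in the gas phase that comes to -18.2 kcal/mol. It also shows a reaction energy in electronic energy between the minima at the two ends of the path at ωB97M-V/def2-TZVP//B3LYP-D3(BJ)/def2-SVP in the gas phase that comes to -23.6 kcal/mol.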